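How high is the barrier in this molecule? Before you answer, look at the drawing. `C1C(Nc2c(ccc(c2)OC/C=[CH:8]/[CH2:1][N:2]2[CH2:5][C@H:4]([c:7]3ccc(N)nc3)[O:6][CH2:10][C@@H:9]2[CH3:3])C1)=O` The source of both geometries and energies is the neural network potential OrbMol v2. Your eye goes first to the ring C9-C10-O6-C4-C5-N2, where N2 also bonds back to C9 and where O6 and N2 face each other across the ring. What moves here? The motion is a morpholine ring leaving its chair. Now see what the ring carries. On C9 you find the methyl group C3. On C4 you find a pyridine ring, attached through C7 and bearing an amino group. On N2 you find C1, the start of a chain: C1 leads to C8, C8 begins a carbon-carbon double bond, and beyond it come a methylene group, an ether oxygen and a benzene ring fused to a lactam ring. The drawing marks the configuration at C4 and C9, yet it leaves the ring's shape open. How do these groups stand? In the chair, C3 on C9 is equatorial, C7 on C4 is axial and C1 on N2 is equatorial. Which chair does the path use? The path starts from this chair, which need not be the lower one. What becomes of the ring along the path? The ring begins as a chair and ends as a boat-like form. And what happens at the nitrogen? At the top of the barrier the sum of the three bond angles at N2 comes to 341°; it is about 335° in the chair and about 340° in the boat-like form. Does the chain on that nitrogen stay still? The group joined through N2-C1 turns as well. Now you can return to the opening question. Gas-phase electronic energy is meant, counted from the first minimum, unless said otherwise. The ring has to climb a barrier of 10.8 kcal/mol in electronic energy. The path began from a single starting conformer. Add the vibrations and you get 11.6 kcal/mol as the free energy of activation at 298 K (low modes treated after Grimme). The potential mimics ωB97M-V in def2-TZVPD. What about the end of the step? The end lies 6.8 kcal/mol above the start in electronic energy. The free energy of the step at 298 K comes to 7.1 kcal/mol. Your last figure for this path is a return barrier of 4.0 kcal/mol in electronic energy. The opposite chair lies beyond this step and was not computed.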